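Student: How high is the barrier when the methyl-bearing three-membered ring meets the aldehyde, and what does the saddle point look like?

Tutor: Let me begin where a forecaster began who saw only the drawn structures. The forecaster thought of a group transfer of the ene kind. In the forecaster's view the ring bond between the two carbons would play the part that a double bond plays in the ordinary version. The forecaster pictured the methyl hydrogen as the atom that would be handed over, and it reasoned that the aldehyde would receive it.

Now the molecules themselves. In the naming used from here on, partner A is `C[C:3]1(O)O[C:4]1([CH3:7])O`, which bears H7, C3, C4 and C7, and partner B is `C[CH:8]=[O:6]`, which bears O6 and C8. The drawn structures tell us which bonds must change. C3-C8 forms between the two molecules, and O6-H7 forms as well. C3-C4 breaks, which opens the three-membered ring, and C7-H7 breaks at the methyl group. The reacting atoms are C3, C4, C7, H7, O6 and C8, and they close a ring of six atoms at the transition state.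

On the barrier, the forecaster reasoned that opening the small ring should make the loss of the ring bond cheaper. It reasoned that the oxygen substituents would steady any positive charge that might build up on the carbon atoms. Against this, the forecaster judged that taking a hydrogen from a plain methyl group would be the costly part. It thought that the methyl group would also have to turn toward the carbonyl oxygen. The forecaster weighed these against each other to reach the barrier that it guessed.

On the geometry, the forecaster expected a central transition state. It pictured the hydrogen as roughly midway between its old carbon and its new oxygen, which should stretch the bond to the methyl carbon. The forecaster thought that the new carbon-carbon bond would still be long at that point, since it expected that bond to form last.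

Now to the calculation, starting with the geometry. For the new carbon-carbon bond the optimised saddle point has a C3-C8 distance of 2.12 Å at the transition state, against a C3-C8 distance of 1.55 Å at the product end of the path. The blind forecast of 2.10 Å for C3-C8 at the transition state came out 0.02 Å too short, which counts as a hit. The next question is the hydrogen. Its bond to the methyl carbon starts from a C7-H7 distance of 1.10 Å at the reactant end of the path, and the saddle point shows a C7-H7 distance of 1.14 Å at the transition state. On this length, the forecast of 1.35 Å for C7-H7 came out 0.21 Å too long. On the other side of the hydrogen the calculation finds an O6-H7 distance of 1.75 Å. The ring bond goes from a C3-C4 distance of 1.47 Å at the reactant end of the path to a C3-C4 distance of 2.03 Å at the transition state.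

How far has each bond come, counted in bond order? A word on the bookkeeping: the charges are IAO charges and the bond orders are of Wiberg's kind, in the IAO basis, at B3LYP-D3(BJ)/def2-SVP. For the ring bond, C3-C4 stands at 73% of its change in bond order at the transition state, and for the new carbon-carbon bond, C3-C8 stands at 46% of its change in bond order. For the two bonds to the hydrogen, C7-H7 stands at 19% of its change in bond order, and O6-H7 stands at 14% of its change in bond order. By this measure C3-C8 is ahead of O6-H7, so the guess that the new carbon-carbon bond would form last does not hold. On average the four forming and breaking bonds stand at 38% of their change in bond order. As to where the saddle point lies on the path, the blind forecast that the transition state would be central does not hold: the saddle point is early.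

That leaves your question about the height. The convention comes before the number: what follows is electronic energy at ωB97M-V/def2-TZVP on geometries from B3LYP-D3(BJ)/def2-SVP in the gas phase wherever nothing else is named, with each barrier counted from the complex of the two partners. The reaction as a whole has a reaction energy in electronic energy between the minima at the two ends of the path at ωB97M-V/def2-TZVP//B3LYP-D3(BJ)/def2-SVP in the gas phase that comes to -9.0 kcal/mol. Between the two ends of the path stands a 59.5 kcal/mol barrier in electronic energy above the complex of the two partners at ωB97M-V/def2-TZVP//B3LYP-D3(BJ)/def2-SVP in the gas phase. Set against that number, the blind forecast of 35.0 kcal/mol for the barrier in electronic energy above the complex of the two partners at ωB97M-V/def2-TZVP//B3LYP-D3(BJ)/def2-SVP in the gas phase came out 24.5 kcal/mol too low.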